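The bonds to be made and broken can be read from the drawing, `FC(F)(F)[C:8]1=[CH:3][C@H:2]2O[C@@H:7]1[CH:4]=[CH:5]2>>FC(F)(F)[C:8]#[CH:3].o1[cH:2][cH:5][cH:4][cH:7]1`: C2-C3 and C7-C8 break, and no atoms that stand apart are joined. The step drawn here, read from left to right, is a retro-Diels-Alder loss of an alkyne from a 7-oxanorbornadiene to a furan.

What is the reactant? In `FC(F)(F)[C:8]1=[CH:3][C@@H:2]2[CH:5]=[CH:4][C@H:7]1O2`, C2 and C7 are the bridgeheads of a bicycle. Each bears one hydrogen, and a single oxygen atom joins the two. Two carbon bridges also run between them: C3 and C8, joined by a double bond, and C5 and C4, joined by a double bond.

What sits at the other reacting atoms? C8 bears the trifluoromethyl group and C3 bears one hydrogen. C4 and C5 bear one hydrogen each.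

What leaves? The unit of C3 and C8 departs as the alkyne `[CH:3]#[C:8]C(F)(F)F`. C8-C3, drawn double in the reactant, is drawn triple here, with the trifluoromethyl group on C8 and the hydrogen on C3.

What is new in the ring that stays? C2-C5 and C4-C7 each rise to a double bond, and C5-C4 drops to a single bond. The five-membered ring of `[cH:4]1[cH:5][cH:2]o[cH:7]1` now holds the oxygen between C2 and C7, each with its one hydrogen.

The two barriers are taken from the reactant at its lowest located minimum; one level serves throughout, B3LYP-D3(BJ)/def2-SVP, for geometries and harmonic frequencies too; free energies are for an ideal gas at 1 atm, 298.15 K; in this class one molecule passes through the saddle point. To reach a free energy of activation the electronic barrier is corrected for zero-point energy, for thermal enthalpy and, through minus the temperature times its change, for entropy. The electronic barrier of this step, 35.4 kcal/mol, becomes 32.1 kcal/mol in free energy: the correction amounts to -3.3 kcal/mol. The entropy term alone comes to -1.2 kcal/mol: a single molecule keeps its translation and nearly all its rotation on the way to the saddle point. 222 steps of the class are counted: their median correction is -3.8 kcal/mol, and four of five run from -4.3 kcal/mol to -3.0 kcal/mol; this step's correction lies inside that range. With only the electronic barrier of a further step in hand: take off 3.8 kcal/mol, keep 0.8 kcal/mol as margin; at least four of five counted steps lay inside. The rule's answer for this step is 31.6 kcal/mol, the calculated barrier 32.1 kcal/mol; they part by 0.5 kcal/mol: inside the margin.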